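Which bonds change when this four-membered ring ketone opens, and how high is the barrier?

Let us begin with the drawing and take each ring atom in turn: `C[C:4]1=[C:6](C)[C@@H:3](c2cccnc2)[C:5]1=O>>C[C:4](/[C:6](C)=[CH:3]/c1cccnc1)=[C:5]=O`. On the left is a ring of four carbons. C5 is the carbonyl carbon, with its oxygen attached by a double bond. C3 is bonded to C5 and is the one ring atom with a hydrogen; it also carries a six-membered ring that holds one nitrogen, attached through a carbon that is not next to the nitrogen. C3 is a stereocentre as drawn. C4 and C6 each carry a methyl group, and they share the ring's double bond. C4 is the other neighbour of C5, and C6 is the other neighbour of C3.

Now look at the right side. The four-membered ring is gone, and we have an open chain running C5, C4, C6, C3. C5 now has two double bonds, one to its oxygen and one to C4, which makes this end a ketene. C3 has become a doubly bonded carbon that still carries its hydrogen and its nitrogen-bearing ring, so its stereocentre is gone.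

Comparing the two drawings bond by bond, C3-C5 breaks. C5-C4 rises to a double bond. C6-C3 rises to a double bond. C4-C6 drops to a single bond. The chain holds the same atoms as the ring, and no new bond joins two atoms that were apart on the left. The nitrogen-bearing ring and both methyl groups are drawn alike on both sides.

That leaves the height of the saddle point between these two structures.

No structure was relaxed in a solvent: each number there rests on single points at the gas-phase geometries and is set against the gas phase; energies are electronic, at B3LYP-D3(BJ)/def2-SVP, the barrier counted from the minimum at the reactant end of the path; 0.5 kcal/mol or less counts as about the same. The calculation gives this ring opening a barrier of 22.7 kcal/mol in the gas phase. Acetonitrile raises the barrier by 1.4 kcal/mol in the conductor-like model and raises it by 1.4 kcal/mol in SMD. Toluene raises the barrier by 0.8 kcal/mol in the conductor-like model and raises it by 0.9 kcal/mol in SMD. Of the two solvents in the conductor-like model, acetonitrile gives the higher barrier, by 0.6 kcal/mol. Charges are IAO charges. The labelled atoms are C3, C4, C5 and C6, the carbons of the drawn ring, where C3-C5 breaks, C5-C4 and C6-C3 each rise to a double bond, and C4-C6 drops to a single bond. The labelled atoms bear 0.16 e more charge, whatever its sign, at the transition state than at the reactant end of the path. In every 100 steps computed alike whose labelled atoms bear over 0.10 e more charge, signs aside, at the transition state, acetonitrile in the conductor-like model lowers the barrier in 64, raises it in 15 and leaves it about the same in 21: this step belongs to the 15 with the higher barrier; in SMD acetonitrile raises this step's barrier.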